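Which carbon of the triple bond ends up on nitrogen?

Look at the two molecules you start from. The first is `O=C1CC[N+:4](=[CH2:2])[N-:8]1`, a five-membered ring that holds a carbonyl group. Its methylene end, C2, is doubly bonded to the ring nitrogen N4, and N8 is bonded to both N4 and the carbonyl carbon. The second is `Brc1ccc(C[C:5]#[CH:3])cc1`. Here C3 is the bare end of the triple bond, with its hydrogen, and C5 carries a benzyl group with bromine on its ring.

What has to happen? C2 and N8 each need a new bond to the triple bond, and its two ends are different. That gives you a fork. On the substituted carbon at nitrogen path, the reaction runs as `O=C1CC[N+:4](=[CH2:2])[N-:8]1.Brc1ccc(C[C:5]#[CH:3])cc1>>O=C1CC[N:4]2[CH2:2][CH:3]=[C:5](Cc3ccc(Br)cc3)[N:8]12`: C2-C3 forms and N8-C5 forms. On the substituted carbon at carbon path, drawn as `O=C1CC[N+:4](=[CH2:2])[N-:8]1.Brc1ccc(C[C:5]#[CH:3])cc1>>O=C1CC[N:4]2[CH2:2][C:5](Cc3ccc(Br)cc3)=[CH:3][N:8]12`, the pairing is crossed: C2-C5 forms and N8-C3 forms. On both paths C2-N4 drops to a single bond, and the triple bond ends as a double bond in the new ring.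

Now read the two products. In `O=C1CC[N:4]2[CH2:2][CH:3]=[C:5](Cc3ccc(Br)cc3)[N:8]12` the benzyl group stands on the carbon bonded to N8. In `O=C1CC[N:4]2[CH2:2][C:5](Cc3ccc(Br)cc3)=[CH:3][N:8]12` it stands on the carbon bonded to C2, and C3 is bonded to N8. Each product has two five-membered rings that share the bond between the two nitrogens.

Two questions are open. How far have the new bonds come at each transition state? And how high is each barrier?

One convention for the atoms: bond orders are Wiberg bond orders in the IAO basis and charges are IAO charges, at B3LYP-D3(BJ)/def2-SVP. Take the substituted carbon at nitrogen path. Its optimised transition state has C2-C3 at 2.12 Å and N8-C5 at 2.40 Å at the transition state of the substituted carbon at nitrogen path. On the two carbons of the former triple bond you find C3 with a charge of -0.26 e and C5 with a charge of 0.02 e. Now the crossed pairing, where the calculation has C2-C5 at 2.20 Å and N8-C3 at 2.22 Å at the transition state of the substituted carbon at carbon path. Its two carbons of the former triple bond carry C5 with a charge of -0.08 e and C3 with a charge of -0.18 e. Where do these structures stand on the way from the molecules you began with to the products? In the calculation, the transition state is early in both paths.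

How high are the barriers, then? For all the energies here, unless the sentence names something else, read every energy as electronic energy at ωB97M-V/def2-TZVP on geometries from B3LYP-D3(BJ)/def2-SVP in the gas phase and every barrier as measured from the separated molecules. In the calculation, from the substituted carbon at carbon path to the substituted carbon at nitrogen path the barrier in electronic energy above the separated molecules at ωB97M-V/def2-TZVP//B3LYP-D3(BJ)/def2-SVP in the gas phase goes down by 3.3 kcal/mol, from 9.4 kcal/mol to 6.1 kcal/mol. The substituted carbon at nitrogen path is favoured over the substituted carbon at carbon path, of the paths computed. Set the two products side by side, and you find that the reaction energy in electronic energy between the separate, relaxed molecules of the two sides at ωB97M-V/def2-TZVP//B3LYP-D3(BJ)/def2-SVP in the gas phase on the substituted carbon at nitrogen path, -61.8 kcal/mol, is lower than that on the substituted carbon at carbon path, -59.5 kcal/mol.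

What separates the two transition states at the reacting atoms? Start with the methylene end, where the charge on C2 at the transition state of the substituted carbon at carbon path, -0.17 e, and that at the transition state of the substituted carbon at nitrogen path, -0.16 e, are about the same. Turn to the ring nitrogen, and you see that the charge on N8 at the transition state of the substituted carbon at carbon path, -0.28 e, is more positive than that at the transition state of the substituted carbon at nitrogen path, -0.31 e.

Finally, set this pair of barriers beside the two you have just seen: the barrier in electronic energy above the separated molecules at B3LYP-D3(BJ)/def2-SVP in the gas phase on the substituted carbon at carbon path, 4.9 kcal/mol, is higher than that on the substituted carbon at nitrogen path, 0.9 kcal/mol.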